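Here is the drawing, and it is all the forecaster had: `Fc1cccc([CH2:1][OH:4])c1.FC[CH:9]=[O:2]>>Fc1cccc([CH:1]=[O:4])c1.FC[CH2:9][OH:2]`. The forecaster thought of both hydrogens moving within one step, through a cycle of C1, H1, C9, O2, H4 and O4. As drawn, from left to right, this step is an uncatalysed transfer of two hydrogens from an alcohol to a carbonyl group. Partner A is `[OH:4][CH2:1]c1cccc(F)c1`, which bears C1, O4, H4 and H1, and partner B is `[O:2]=[CH:9]CF`, which bears O2 and C9. Read the bonds off the drawing yourself. Two bonds form, H1-C9 and H4-O2, and two break, H1-C1 and O4-H4. Meanwhile C1-O4 rises to a double bond and C9-O2 drops to a single bond.

How hard should this be? The forecaster reasoned that with no metal or base to assist, the barrier should stand well above any catalysed version. And what about the two fluorines, one on the ring and one on the carbon next to C9? The forecaster argued that the ring fluorine should slightly discourage hydride release from C1. It expected the other fluorine to make the accepting carbonyl more electrophilic and to ease hydride arrival. The forecaster concluded that the two effects should nearly cancel.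

What should the saddle point look like? The forecaster pictured an aryl alcohol traded for a conjugated aryl aldehyde, and a fluorinated aldehyde traded for a fluorinated alcohol. The forecaster judged the step to be close to thermoneutral. It concluded that the transition state should be roughly central. The forecaster expected the hydride H1 to stand about midway between C1 and C9. It expected the proton H4 to be held somewhat tighter between O4 and O2.

Now leave the forecast and open the calculation. It locates the saddle point with a single imaginary frequency of 1419i cm-1. Start with H1. The optimised structure has an H1-C1 distance of 1.11 Å at the reactant end of the path, and then an H1-C1 distance of 1.36 Å at the transition state. On the receiving side you find an H1-C9 distance of 1.33 Å. The forecast of 1.40 Å for H1-C9 is 0.07 Å longer than the calculated value and counts as a hit.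

What of H4? The computed path has an O4-H4 distance of 0.97 Å at the reactant end of the path, and then an O4-H4 distance of 1.15 Å at the transition state. On the receiving oxygen you find an H4-O2 distance of 1.25 Å. The forecast of 1.20 Å for H4-O2 is 0.05 Å shorter than the calculated value and counts as a hit.

Lengths are one measure, and bond orders are another. The charges are IAO charges and the bond orders are of Wiberg's kind, in the IAO basis, at B3LYP-D3(BJ)/def2-SVP. On the side of partner A, the bond order of H1-C1 at the transition state, 0.45, and that of O4-H4, 0.49, are about the same. On the side of partner B, the bond order of H4-O2 at the transition state, 0.38, is smaller than that of H1-C9, 0.47. How far has the whole cycle come? The four forming and breaking bonds have made 48% of their change in bond order on average at the transition state. Beside that figure stands a synchronicity of 0.95 at the transition state. So what kind of saddle point is this? The blind forecast that the transition state would be central holds: this is a central transition state.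

Which way does charge run? Partner A has given up 0.24 e of charge at the transition state, and partner B has taken up 0.24 e of charge at the transition state.

Now for the energies. Here the level is ωB97M-V/def2-TZVP//B3LYP-D3(BJ)/def2-SVP in the gas phase, energies are told in free energy (harmonic, 1 M) and a barrier is measured from the complex of the two partners, save where something else is named. What does it cost to bend each partner into this geometry? The electronic distortion energy of partner A at B3LYP-D3(BJ)/def2-SVP in the gas phase, 41.4 kcal/mol, is larger than that of partner B, 14.2 kcal/mol. Against that cost stands an electronic interaction energy of -40.6 kcal/mol between the two distorted partners at the transition state at B3LYP-D3(BJ)/def2-SVP in the gas phase. The step as a whole comes out at a reaction energy of -5.8 kcal/mol at ωB97M-V/def2-TZVP//B3LYP-D3(BJ)/def2-SVP in the gas phase, in free energy (harmonic, 1 M), between the minima at the two ends of the path. At this level and between these minima, the step runs further downhill than the forecaster's guess of close to thermoneutral. One height to note is a 14.9 kcal/mol barrier at B3LYP-D3(BJ)/def2-SVP in the gas phase, in electronic energy, above the separated molecules. And how high is the climb from the complex? The calculation gives a 28.1 kcal/mol barrier at ωB97M-V/def2-TZVP//B3LYP-D3(BJ)/def2-SVP in the gas phase, in free energy (harmonic, 1 M), above the complex of the two partners. The blind forecast of 32.0 kcal/mol for the barrier in free energy (harmonic, 1 M) above the complex of the two partners at ωB97M-V/def2-TZVP//B3LYP-D3(BJ)/def2-SVP in the gas phase lies 3.9 kcal/mol over the calculated value.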